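`C[C@@H:5]1[C:6](=O)[CH:8]=[C:4]1Cl`

How far along its path does the saddle point of this step lie, and where does it stand among the steps of its class?

As drawn, a methyl group sits on C5, a chlorine atom on C4 and a carbonyl oxygen on C6 in `C[C@@H:5]1[C:6](=O)[CH:8]=[C:4]1Cl>>C/[CH:5]=[C:4](/Cl)[CH:8]=[C:6]=O`. As drawn, from left to right, this step is an electrocyclic ring opening of a cyclobutenone to a vinylketene.

The reactant holds a ring of four carbon atoms, and that ring carries a carbonyl group and one carbon-carbon double bond. Going round the ring, C5 is bonded to C6, C6 to C8, C8 to C4, and C4 to C5. C5 is the saturated ring carbon: it bears the methyl group and one hydrogen, and its two ring neighbours are C6 and C4. With four different substituents, C5 is the one stereocentre of the reactant. C6 is the carbonyl carbon and bears no hydrogen. C8 bears one hydrogen and stands between C6 and C4. C4 bears the chlorine atom, has no hydrogen and is joined to C8 by the ring's double bond. The carbon with the methyl group and the carbon with the chlorine atom are thus direct neighbours, and the carbonyl carbon is the other neighbour of the methyl-bearing carbon.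

C6-C5 breaks, and the ring opens there. C6-C8 rises to a double bond. C4-C5 rises to a double bond. C8-C4 drops to a single bond. The carbon-oxygen bond and the carbon-chlorine bond stand in both structures as drawn, and so does the bond from C5 to the methyl group. The product is an open chain: the methyl group on C5, C5 double-bonded to C4, C4 bearing the chlorine atom and singly bonded to C8, C8 double-bonded to C6, and C6 double-bonded to oxygen. C6 is now the middle carbon of two adjacent double bonds. C5 is no stereocentre in the product, where it is a double-bonded carbon with the methyl group and one hydrogen. Reactant and product are isomers: every atom stays, and only the four bonds named here change.

At B3LYP-D3(BJ)/def2-SVP in the gas phase: electronic energies, counted from the minimum at the reactant end of the path; a bond's progress is the share made of its change in Wiberg bond order between the path's two ends. 26.7 kcal/mol is the barrier, -1.4 kcal/mol the reaction energy. At the saddle point C6-C5 measures 2.12 Å (bond order 0.40). There the breaking bond has come 58% of its way; in its class, 632 steps computed alike, the median is 59% and eight of ten lie between 56% and 63%: this step lies inside that span. These steps split at their median reaction energy, -1.5 kcal/mol: the half with the lower reaction energies has its saddle points at a median of 58%, the other half at 60%: in this class the bonds have come less far at the saddle points of the steps with the lower reaction energies; this step is of the half with the higher reaction energies. Over 87 classes computed alike the classes' saddle points lie at a median of 27% in the most downhill third of the classes, by their median reaction energies (-107.9 kcal/mol to -31.5 kcal/mol), of 39% in the middle third and of 51% in the third at the uphill end (-9.5 kcal/mol to +39.7 kcal/mol); this step's class, at -1.5 kcal/mol, stands in the last third; for related steps textbooks know this direction, the more downhill the earlier the saddle point, as the Hammond postulate.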